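`F/[CH:11]=[CH:9]/[CH:6]=[CH2:8].O=C1C=C(Cl)C(=O)[CH:3]=[CH:2]1`
`F/[CH:11]=[CH:9]/[CH:6]=[CH2:8].O=C1C=CC(=O)[CH:5]=[C:7]1Cl`

Let us put both molecules on the board: the diene `[CH2:8]=[CH:6]/[CH:9]=[CH:11]/F` and its ring partner `O=C1C=CC(=O)C(Cl)=C1`. Every path here starts from these same two structures, and eight paths branch from them. The diene offers two ends: C8, a methylene end, and C11, which bears the fluorine. The ring partner offers two carbon-carbon double bonds: C2-C3, with hydrogen on both carbons, and C5-C7, with chlorine on C7. That is the fork. On C2-C3, path 1 and path 2 form C8-C2 and C11-C3, while path 3 and path 4 form C8-C3 and C11-C2. On C5-C7, path 5 and path 6 form C8-C7 and C11-C5, while path 7 and path 8 form C8-C5 and C11-C7. Each pair then divides by name: path 1, path 3, path 5 and path 7 are endo; path 2, path 4, path 6 and path 8 are exo. Which ring double bond goes with which barriers? How much do the orientation and the names endo and exo carry?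

How far have the new bonds come at each saddle point? Bond orders are Wiberg bond orders in the IAO basis and charges are IAO charges, at B3LYP-D3(BJ)/def2-SVP. The transition state is early in all eight paths. We begin with the chlorine-bearing double bond: the two forming bonds have made 35% of their change in bond order on average at the transition state of path 6, with a synchronicity of 1.00 at the transition state of path 6. C11-C5 and C8-C7 are about equally far along at the transition state of path 6.

Now for the heights of these saddle points. The level is ωB97M-V/def2-TZVP//B3LYP-D3(BJ)/def2-SVP in the gas phase and the energies are given in electronic energy, unless something else is named; a barrier is counted from the separated molecules. The highest barrier in electronic energy above the separated molecules at ωB97M-V/def2-TZVP//B3LYP-D3(BJ)/def2-SVP in the gas phase in the series is 18.6 kcal/mol, on path 6.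

We cross the ring to C2-C3 and take path 3. The two forming bonds have made 34% of their change in bond order on average at the transition state of path 3, with a synchronicity of 0.92 at the transition state of path 3. Beside it we write a barrier on path 3 of 13.5 kcal/mol in electronic energy above the separated molecules at ωB97M-V/def2-TZVP//B3LYP-D3(BJ)/def2-SVP in the gas phase.

Path 2 keeps this ring bond, swaps the two diene ends and goes by the name exo, with a synchronicity of 0.88 at the transition state of path 2. Next to it goes a barrier on path 2 of 16.6 kcal/mol in electronic energy above the separated molecules at ωB97M-V/def2-TZVP//B3LYP-D3(BJ)/def2-SVP in the gas phase.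

Path 1 has the orientation of path 2 under the name endo, with a synchronicity of 0.85 at the transition state of path 1. On the board that becomes a barrier on path 1 of 13.3 kcal/mol in electronic energy above the separated molecules at ωB97M-V/def2-TZVP//B3LYP-D3(BJ)/def2-SVP in the gas phase.

Path 4 returns to the orientation of path 3 under the name exo. At the transition state of path 4, C8-C3 and C11-C2 are about equally far along. We note a barrier on path 4 of 16.7 kcal/mol in electronic energy above the separated molecules at ωB97M-V/def2-TZVP//B3LYP-D3(BJ)/def2-SVP in the gas phase.

Back on C5-C7, path 8 pairs C8 with C5 and C11 with C7 under the name exo, with a synchronicity of 0.76 at the transition state of path 8. Its entry is a barrier on path 8 of 17.5 kcal/mol in electronic energy above the separated molecules at ωB97M-V/def2-TZVP//B3LYP-D3(BJ)/def2-SVP in the gas phase.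

Path 5 pairs C8 with C7 and C11 with C5 under the name endo. C11-C5 and C8-C7 are about equally far along at the transition state of path 5. We add a barrier on path 5 of 15.6 kcal/mol in electronic energy above the separated molecules at ωB97M-V/def2-TZVP//B3LYP-D3(BJ)/def2-SVP in the gas phase.

Path 7 shares the pairing of path 8 under the name endo. At the transition state of path 7, C11-C7 is less advanced than C8-C5, with a synchronicity of 0.59 at the transition state of path 7. The board then gets a barrier on path 7 of 14.4 kcal/mol in electronic energy above the separated molecules at ωB97M-V/def2-TZVP//B3LYP-D3(BJ)/def2-SVP in the gas phase.

Let us set path 1 beside path 3: the barrier in electronic energy above the separated molecules at ωB97M-V/def2-TZVP//B3LYP-D3(BJ)/def2-SVP in the gas phase of path 1 and that of path 3 lie 0.2 kcal/mol apart, which counts as about the same. Path 1 and path 3 lie too close to name a winner. Across all eight we have a range of 5.3 kcal/mol between the lowest and the highest value of the barrier in electronic energy above the separated molecules at ωB97M-V/def2-TZVP//B3LYP-D3(BJ)/def2-SVP in the gas phase in the series. Between the two bonds of the ring, we can compare one pair of endo paths: the barrier in electronic energy above the separated molecules at ωB97M-V/def2-TZVP//B3LYP-D3(BJ)/def2-SVP in the gas phase on path 1, 13.3 kcal/mol, is lower than that on path 7, 14.4 kcal/mol.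

What sets the transition states apart? Let us keep one orientation on C2-C3 and change only the name: going from path 2 to path 1 lowers the barrier in electronic energy above the separated molecules at ωB97M-V/def2-TZVP//B3LYP-D3(BJ)/def2-SVP in the gas phase by 3.3 kcal/mol, from 16.6 kcal/mol to 13.3 kcal/mol. For the other orientation, the barrier in electronic energy above the separated molecules at ωB97M-V/def2-TZVP//B3LYP-D3(BJ)/def2-SVP in the gas phase on path 3, 13.5 kcal/mol, is lower than that on path 4, 16.7 kcal/mol. On the chlorine-bearing carbon, C7 carries a charge of -0.04 e on C7 at the transition state of path 6 and a charge of -0.05 e on C7 at the transition state of path 5. In the other orientation it carries a charge of -0.08 e on C7 at the transition state of path 8 and a charge of -0.09 e on C7 at the transition state of path 7.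

Last come the products of the eight paths: in rising order of the reaction energy in electronic energy between the separate, relaxed molecules of the two sides at ωB97M-V/def2-TZVP//B3LYP-D3(BJ)/def2-SVP in the gas phase: path 3, -45.7 kcal/mol, and path 5, -45.7 kcal/mol, and path 4, -45.6 kcal/mol, and path 1, -45.5 kcal/mol, and path 2, -45.4 kcal/mol, about the same; path 6, -44.3 kcal/mol, and path 7, -44.1 kcal/mol, and path 8, -43.8 kcal/mol, about the same. Does the reaction energy go along with the barrier here? Among the eight paths, in nine of the twelve pairs that differ in both, the lower barrier in electronic energy above the separated molecules at ωB97M-V/def2-TZVP//B3LYP-D3(BJ)/def2-SVP in the gas phase goes with the lower reaction energy between the separate, relaxed molecules of the two sides, in the other three with the higher; in ten further pairs the barrier differs though the reaction energy does not.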